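The bonds to be made and broken are read from the reaction as drawn, `CC(C)[C:6](/[CH:8]=[CH:4]\[CH:5]=[CH:2]\C)=[C:9]=O>>CC(C)[C:6]1=[CH:8][CH:4]=[CH:5][C@@H:2](C)[C:9]1=O`. As drawn, from left to right, this step is a six-electron ring closure of a dienylketene to a cyclohexa-2,4-dienone. On the left stands an open chain. C9 is the central carbon of a ketene, doubly bonded to oxygen and to C6. C6 carries an isopropyl group and is singly bonded to C8. The chain contains the double bond C8-C4, the single bond C4-C5 and the double bond C5-C2, and C2 carries a methyl group and one hydrogen. On the right stands a ketone whose ring holds six carbon atoms. C9-C2 is the one new bond, and it closes the ring. No bonded pair of atoms is parted; what is gone is double-bond character. C9-C6 drops to a single bond, C8-C4 drops to a single bond, and C5-C2 drops to a single bond. C6-C8 rises to a double bond, and C4-C5 rises to a double bond. C9 now bears the ketone oxygen between C2 and C6. C2 now carries four different substituents, namely C9, C5, the methyl group and hydrogen, and it is drawn as a stereocentre of one defined configuration. Electronic energies in the gas phase are used throughout; by reaction energy is meant the difference between the reactant and the product, each at its lowest located minimum; both levels are run on one set of geometries, from B3LYP-D3(BJ)/def2-SVP. This step's reaction energy reads -25.7 kcal/mol at M06-2X/def2-TZVP and -28.0 kcal/mol at ωB97M-V/def2-TZVP: a shift of -2.3 kcal/mol. For this class (127 counted steps), the shift has its median at -2.3 kcal/mol; -3.1 kcal/mol to -1.8 kcal/mol holds eight of ten; among those counted, this step lies inside that span. For a further step in this class, the estimate of the reaction energy at ωB97M-V/def2-TZVP is the value at M06-2X/def2-TZVP less 2.3 kcal/mol, usually to within 0.8 kcal/mol, as far as that span reaches from the median; that margin is on the change of level alone. Worked on this step, -25.7 kcal/mol less 2.3 kcal/mol makes -28.0 kcal/mol: the value at ωB97M-V/def2-TZVP, to the tenth.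

How often such an estimate holds was counted on some computed cases of the class; for further cases it may hold less often.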